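Start with the groups that stand on the reacting atoms, and read them off the reaction as drawn: `COC[C@H:1](C)[CH2:2][O:4][C:6](SC)=[S:9]>>COC[C:1](C)=[CH2:2].CS[C:6](=[O:4])[SH:9]`. The step drawn here, read from left to right, is a Chugaev elimination.

What do you find on C1? It bears four different groups: the hydrogen H1, a methyl group, a methoxymethyl group and the methylene carbon C2, and it is a stereocentre as drawn. And on C2? You see two hydrogens and O4. Walk on from O4 and you reach C6, which bears a methylthio group and a double bond to S9. No formal charge stands on any species as drawn.

Which atoms take part? Name them along the chain: C1, C2, O4, C6, S9, and then H1. At the saddle point these reacting atoms form a ring of six atoms.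

Now, which bonds change? The H1-S9 bond forms, and H1-C1 breaks. C2-O4 breaks as well, and you are left with two molecules. In the one that holds C1, C1-C2 rises to a double bond: `[CH2:2]=[C:1](C)COC` has C1 bearing the methyl and methoxymethyl groups and C2 bearing two hydrogens. The stereocentre of the reactant is gone. In the other molecule, O4-C6 rises to a double bond and C6-S9 drops to a single bond: `CS[C:6](=[O:4])[SH:9]` has O4 as a carbonyl oxygen on C6, and the former H1 now stands on S9. The methylthio group on C6 and the methoxy group take no part in any of these bond changes.

Gas phase, electronic energies, barriers from the reactant at its lowest located minimum; the geometries come from B3LYP-D3(BJ)/def2-SVP. This step's barrier is 39.8 kcal/mol at B3LYP-D3(BJ)/def2-SVP and 37.7 kcal/mol at B3LYP-D3(BJ)/def2-TZVP: it moves by -2.1 kcal/mol. Eight of ten of the 73 steps of its class computed alike show a move between -2.3 kcal/mol and -0.9 kcal/mol, with a median of -1.6 kcal/mol: this step lies inside that span. What to allow for on a next step of this class computed alike: 0.7 kcal/mol around the barrier at B3LYP-D3(BJ)/def2-SVP with the class's median added, as in eight of ten or more of these steps. For this step too the sum came within the allowance: 38.2 kcal/mol, 0.5 kcal/mol from its barrier at B3LYP-D3(BJ)/def2-TZVP; with nothing added the two barriers lie 2.1 kcal/mol apart; this step is one of the 73 steps counted.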